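In `CC(=O)[N-:1][N+:5](C)=[CH2:4].C[C:7]#[C:6]Br>>CC(=O)[N:1]1[N:5](C)[CH2:4][C:6](Br)=[C:7]1C`, the bonds that have to be made are C4-C6 and N1-C7, each a new bond, and none of the drawn bonds has to be broken outright. As drawn, from left to right, this step is a 1,3-dipolar cycloaddition of an azomethine imine to an alkyne.

The azomethine imine `[CH2:4]=[N+:5](C)[N-:1]C(C)=O` reacts through a chain of three heavy atoms: N1, N5 and C4. N1 carries the formal negative charge and bears an acetyl group. N5 carries the formal positive charge, bears a methyl group and is joined to N1 by a single bond. C4 is a methylene end with two hydrogens, and C4-N5 is drawn as a double bond. The ends of this chain, N1 and C4, are the two atoms that take up the new bonds.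

The alkyne `C[C:7]#[C:6]Br` brings two reacting atoms, C6 and C7, joined by a triple bond. C6 bears bromine and C7 bears a methyl group, so the two ends of the alkyne carry different substituents. The labels pair the ends of the two molecules in one particular way: the methylene carbon C4 is the partner of the bromine-bearing carbon C6, and the acetyl-bearing nitrogen N1 is the partner of the methyl-bearing carbon C7. In the same step, C4-N5 drops to a single bond, and C6-C7 drops from a triple to a double bond. Every atom of both reactants stays in the product.

What is new in `CC(=O)[N:1]1[C:7](C)=[C:6](Br)[CH2:4][N:5]1C` is a five-membered ring of N1, N5, C4, C6 and C7, with a carbon-carbon double bond between the bromine-bearing and the methyl-bearing ring carbons, and with both formal charges gone.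

Both barriers count from the separated molecules, at B3LYP-D3(BJ)/def2-SVP, with geometries and harmonic frequencies of that level, as ideal gases at 298.15 K and 1 atm each; in this class two molecules meet at the saddle point. A Gibbs free energy of activation adds to the electronic barrier the changes in zero-point energy, thermal enthalpy and, times minus the temperature, entropy. 6.6 kcal/mol in electronic energy, 19.7 kcal/mol in free energy: a correction of +13.1 kcal/mol. The entropy term alone comes to +12.5 kcal/mol: at the saddle point two molecules move as one unit, and free motion has turned into vibration. Four in five of 54 counted reactions of the class show a correction from +11.7 kcal/mol to +15.0 kcal/mol, median +13.2 kcal/mol; here it lies inside that range. Adding 13.2 kcal/mol to the electronic barrier of each of these reactions gave the one in free energy to within 1.8 kcal/mol in at least four cases in five: the margin to keep. Here: 6.6 kcal/mol plus 13.2 kcal/mol makes 19.8 kcal/mol, against 19.7 kcal/mol computed: 0.1 kcal/mol apart, inside the margin.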